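Start with the groups around the reacting atoms in this drawing: `O=C[C@@]1(F)C[C@@H:4]2[C:7](=O)[O:5][C@H:8]1[CH:2]=[CH:9]2>>O=[C:7]=[O:5].O=C[C@@]1(F)C[CH:4]=[CH:9][CH:2]=[CH:8]1`. The step drawn here, read from left to right, is a retro-Diels-Alder loss of carbon dioxide from the bicyclic adduct of a 2-pyrone and an alkene. What do you find on C8? It carries one hydrogen, the bridging oxygen O5 and the alkene carbon C2, and its fourth neighbour is the carbon that bears a fluorine and an aldehyde group. And on C4? You see one hydrogen, the carbonyl carbon C7, the alkene carbon C9 and a methylene group, which links C4 to that same fluorinated carbon. C7 and O5 make up the lactone bridge between C4 and C8, and C2 and C9 share the one carbon-carbon double bond of the reactant. Which bonds change? C4-C7 breaks and C8-O5 breaks, so the bridge leaves as carbon dioxide, in which O5-C7 rises to a double bond. The other product is a six-membered carbocycle, in which C4-C9 rises to a double bond, C2-C8 rises to a double bond and C9-C2 drops to a single bond. No structure was relaxed in a solvent model: each such model acts on the gas-phase geometries as they are; every barrier is taken from the reactant at its lowest located minimum; one level serves throughout, B3LYP-D3(BJ)/def2-SVP, and the energies are electronic. This step's barrier stands at 32.2 kcal/mol in the gas phase and at 31.5 kcal/mol in a conductor-like polarizable continuum model of toluene; the shift with the change of medium is -0.7 kcal/mol. In the class as counted, 400 steps, the median of the shifts is -0.9 kcal/mol, and -1.2 kcal/mol to -0.3 kcal/mol is the span of eight in ten; this step is one of the counted; it lies within that span. With a further step of the class in view, the barrier in the gas phase less 0.9 kcal/mol serves as the estimate of the one in the conductor-like model of toluene, plus or minus 0.6 kcal/mol, the span's greatest distance from the median; the margin takes up the spread of the shift: how near a continuum model comes to a real solvent is another matter; more than half of the median shift is margin here (0.6 kcal/mol of 0.9 kcal/mol): the direction carries to a further step, the size much less so. Taking this step as the case, 32.2 kcal/mol less 0.9 kcal/mol is 31.3 kcal/mol, beside 31.5 kcal/mol computed in the conductor-like model of toluene, and that leaves 0.2 kcal/mol, inside the margin; had nothing been taken off, 0.7 kcal/mol would lie between the two. On the same geometries the more reliable ωB97M-V/def2-TZVP gives this step a gas-phase barrier of 39.5 kcal/mol.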